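Question: which bonds change in the step from a four-membered ring ester to its five-membered isomer, and what margin belongs to its barrier? In `C[C:9](C)=[C:1]1[O:3]C(=O)[CH2:6]1>>C[C:9]1(C)[C-:1]=[O+:3]C(=O)[CH2:6]1`, two methyl groups sit on C9, a double bond joins C9 to the ring atom C1, and C1 also bears the ring oxygen O3 and the methylene carbon C6. The class of this step gathers steps that start from one molecule, drawn from a public data set and recomputed at one level, in each of which, as here, a carbon-carbon bond forms, a carbon-carbon bond breaks, a carbon-oxygen single bond becomes a double bond and a carbon-carbon double bond becomes a single bond. For the class it counts which bonds change and which of them share an atom, nothing else in the molecule; no member has more than 10 non-hydrogen atoms.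

The ring of the reactant holds C1, O3, C6 and an unlabelled carbonyl carbon, which stands between O3 and C6. C6 carries two hydrogens, and C1 and C9 carry none. In this step C6-C9 forms and C6-C1 breaks: the methylene carbon changes its partner from C1 to the neighbouring C9. C1-O3 rises to a double bond, and C1-C9 drops to a single bond. At the saddle point three of the four labelled atoms, C1, C6 and C9, form a ring, and O3 lies outside it. The product has a new five-membered ring of C9, C1, O3, the carbonyl carbon and C6. In it C9 bears both methyl groups, C1 and C6; C1 bears a formal negative charge and is bonded to C9 and O3 alone; O3 bears a formal positive charge.

The two barriers are taken from the minimum at the reactant end of the path; one level serves throughout, B3LYP-D3(BJ)/def2-SVP, for geometries and harmonic frequencies too; free energies are for an ideal gas at 1 atm, 298.15 K; in this class one molecule passes through the saddle point. Three terms lead from the electronic barrier to the free energy of activation: zero-point energy, thermal enthalpy, and minus the temperature times the entropy, each as a change. -1.5 kcal/mol: that is the correction of this step, whose barrier is 76.8 kcal/mol in electronic energy and 75.3 kcal/mol in free energy. Counted over 65 of the class's steps, the correction has a median of -1.3 kcal/mol; the middle four fifths reach from -2.2 kcal/mol to -0.6 kcal/mol; the step told here lies inside that range. With 1.3 kcal/mol taken off, the electronic barrier met the barrier in free energy within 0.9 kcal/mol in at least four of five counted steps; the same serves for a further step of the class. Tried on this step: 76.8 kcal/mol with 1.3 kcal/mol taken off comes to 75.5 kcal/mol; the calculation gives 75.3 kcal/mol: 0.2 kcal/mol off, inside the margin.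

How often such an estimate holds was counted on some computed cases of the class; for further cases it may hold less often.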